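Both `CC(=O)N[CH2:7][CH2:8][Se@@:1](C)=[O:6]` and `C[Se@:1](=[O:6])[CH2:8][CH2:7]c1ccccc1F` are built on one frame: Se1 bears a methyl group and the oxygen O6, and a two-carbon chain runs from Se1 through C8 to C7. They differ in one group, the one on C7: an acetamido group bonded through its nitrogen in one member, a 2-fluorophenyl ring bonded through a ring carbon in the other. C7 also carries H7, the hydrogen that moves. The acetamido member reacts as `CC(=O)N[CH2:7][CH2:8][Se@@:1](C)=[O:6]>>CC(=O)N[CH:7]=[CH2:8].C[Se:1][OH:6]`, and the 2-fluorophenyl member as `C[Se@:1](=[O:6])[CH2:8][CH2:7]c1ccccc1F>>C[Se:1][OH:6].Fc1ccccc1[CH:7]=[CH2:8]`. H7-O6 forms, H7-C7 and C8-Se1 break, Se1-O6 drops to a single bond, and C7-C8 rises to a double bond. The varied group therefore stands directly on an atom that gives up a bond.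

From the structures, an aryl ring on C7 would be expected to conjugate with the forming double bond and to spread negative charge building up on C7. The forecaster thought the fluorine would add a mild inductive pull on H7. The forecaster reasoned that the acetamido nitrogen would do neither well with its lone pair tied up by the carbonyl. It also expected the amide hydrogen to reach O6 in the reactant and to pull the lowest minimum down. That contact would have to be paid back on the way to the transition state. The forecaster concluded that the 2-fluorophenyl member would have the lower barrier, and it guessed a size for the gap.

What follows is electronic energy at ωB97M-V/def2-TZVP on geometries from B3LYP-D3(BJ)/def2-SVP in the gas phase wherever nothing else is named, with each barrier counted from the reactant at its lowest located minimum. The blind forecast that the 2-fluorophenyl member would have the lower barrier holds: the barrier in electronic energy above the reactant at its lowest located minimum at ωB97M-V/def2-TZVP//B3LYP-D3(BJ)/def2-SVP in the gas phase for the acetamido member, 30.0 kcal/mol, is higher than that for the 2-fluorophenyl member, 25.0 kcal/mol. On the size of the gap, the blind forecast of 3.0 kcal/mol for the gap by which the 2-fluorophenyl member would lie below the other, both barriers taken in electronic energy above the reactant at its lowest located minimum at ωB97M-V/def2-TZVP//B3LYP-D3(BJ)/def2-SVP in the gas phase, came out 2.0 kcal/mol too small, which counts as a hit. Read from member to member, the barrier in electronic energy above the reactant at its lowest located minimum at ωB97M-V/def2-TZVP//B3LYP-D3(BJ)/def2-SVP in the gas phase of the 2-fluorophenyl member lies 5.0 kcal/mol below that of the acetamido member.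

At the transition state of the 2-fluorophenyl member the reacting atoms form a ring of five atoms. Bond orders are Wiberg bond orders in the IAO basis, at B3LYP-D3(BJ)/def2-SVP. The varied group stands on C7, and the bonds to ask about next are the two that hold H7. At the transition state of the acetamido member, H7-C7 and H7-O6 are about equally far along. Likewise, at the transition state of the 2-fluorophenyl member, H7-C7 and H7-O6 are about equally far along. Across the pair, the two members are about the same in the mean share of their change in bond order that the three forming and breaking bonds have made, the share of its change in bond order that H7-O6 has made and the share of its change in bond order that H7-C7 has made, all at the transition state.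

C8-Se1 is the other bond that breaks, one atom along the chain from the varied group. For this bond, the share of its change in bond order that C8-Se1 has made at the transition state of the 2-fluorophenyl member, 34%, is smaller than that at the transition state of the acetamido member, 44%. Within the fluorinated member, at the transition state of the 2-fluorophenyl member, H7-C7 is further along than C8-Se1. How evenly the bonds change appears in the synchronicity: the synchronicity at the transition state of the acetamido member, 0.96, is larger than that at the transition state of the 2-fluorophenyl member, 0.89. As for the position on the path, the transition state is central in both members.

The step ends in `C=CNC(C)=O` or `C=Cc1ccccc1F`, each beside `C[Se]O`. For these end points, the reaction energy in electronic energy between the separate, relaxed molecules of the two sides at ωB97M-V/def2-TZVP//B3LYP-D3(BJ)/def2-SVP in the gas phase for the 2-fluorophenyl member, 3.2 kcal/mol, is higher than that for the acetamido member, 0.6 kcal/mol. Finally, the barrier in electronic energy above the reactant at its lowest located minimum at B3LYP-D3(BJ)/def2-SVP in the gas phase for the acetamido member, 22.0 kcal/mol, is higher than that for the 2-fluorophenyl member, 18.1 kcal/mol.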